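`[H]/[N:4]=[C:7](\C)O.C[CH:2]=O`

How high is the barrier for the step in which H2 moves over to C7 and N4 bonds to C2, and what does its transition state look like?

The forecaster pictured a group transfer across a four-membered ring of atoms, and it expected H2 to migrate from C2 to C7 while N4 would bond to C2. Here is what the two drawings hold, so that you can follow that thought. Partner A is `C[CH:2]=O`, which bears H2 and C2, and partner B is `[H]/[N:4]=[C:7](\C)O`, which bears N4 and C7. C2 carries a methyl group, a doubly bonded oxygen and H2. C7 carries a methyl group and a hydroxyl group, and it is doubly bonded to N4, which carries its own hydrogen. On the way to the product two bonds form, C7-H2 and N4-C2, and one breaks, C2-H2, while C7-N4 drops to a single bond. C2 keeps its oxygen and C7 keeps its hydroxyl group.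

The forecaster judged the overall reaction strongly downhill. It reasoned that orbital overlap across so small a ring should be poor, and that the barrier should be of the order of thermal hydrogen shifts across four centres. It thought the hydroxyl group on C7 would push electron density into the double bond to N4. It expected the methyl group on C2 to do little, and it concluded that neither group would help much.

The forecaster expected C2-H2 to be appreciably stretched and still present at the transition state. It expected H2 to sit between C2 and C7. The forecaster expected N4-C2 to be clearly engaged and still short of a full single bond. The forecaster reasoned that the downhill drive should pull the saddle point toward the reactants. It reasoned that the four-centred geometry should demand heavy reorganisation of the bonds, and it concluded that the transition state should be central.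

Now to the energies. Barriers are counted from the separated molecules; unless something else is named they are given in electronic energy, in the gas phase, at ωB97M-V/def2-TZVP//B3LYP-D3(BJ)/def2-SVP. Start with the cost of reshaping the two molecules for their encounter. The 28.4 kcal/mol of electronic energy to distort partner A, the 23.3 kcal/mol of electronic energy to distort partner B and the electronic interaction energy of -2.7 kcal/mol between them add up to the barrier of 49.0 kcal/mol in electronic energy above the separated molecules at B3LYP-D3(BJ)/def2-SVP in the gas phase. The calculation then arrives at a 53.4 kcal/mol barrier in electronic energy above the separated molecules at ωB97M-V/def2-TZVP//B3LYP-D3(BJ)/def2-SVP in the gas phase. The blind forecast of 44.0 kcal/mol for the barrier in electronic energy above the separated molecules at ωB97M-V/def2-TZVP//B3LYP-D3(BJ)/def2-SVP in the gas phase was 9.4 kcal/mol too low.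

With the energy settled, turn to the ring itself. Take the bond that breaks: the path opens with C2-H2 at 1.12 Å at the reactant end of the path, and the saddle point has C2-H2 at 1.28 Å at the transition state. The forecast of 1.35 Å for C2-H2 was 0.07 Å too long, which counts as a hit. The bond to nitrogen comes next: the optimised structures have N4-C2 at 1.38 Å at the product end of the path and N4-C2 at 1.66 Å at the transition state. The forecast of 1.85 Å for N4-C2 was 0.19 Å too long. On the side of C7, the calculation has C7-H2 at 1.63 Å and C7-H2 at 1.11 Å at the product end of the path.

Next come bond orders and charges: the bond orders are of Wiberg's kind, in the IAO basis and the charges are IAO charges, at B3LYP-D3(BJ)/def2-SVP. The saddle point carries C2-H2 with a bond order of 0.57 at the transition state, N4-C2 with a bond order of 0.65 and C7-H2 with a bond order of 0.24. Partner B's drawn double bond appears as C7-N4 with a bond order of 1.17. Charge also passes between the molecules: partner B has given up 0.16 e of charge at the transition state, and partner A has taken up 0.16 e of charge at the transition state. Now set each bond against its end point. N4-C2 has covered 56% of the way to its product bond order at the transition state. In the same way, C2-H2 has covered 37% of the way to its product bond order, and C7-H2 has covered 26% of the way to its product bond order. The three forming and breaking bonds have made 40% of their change in bond order on average, with a synchronicity of 0.79 at the transition state. As for the place of the saddle point on the path, the blind forecast that the transition state would be central does not hold: the transition state is early.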